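Every bond stays in place across the step, and start and finish share a single drawing. Compound P, `O=C1N(Cc2cccc(C(F)(F)F)c2)[C@@H](CCc2ccccc2)[CH2:4][N:3]([C:6](=[O:1])[CH:5]2CCNCC2)[CH2:2]1`, holds N3 in a piperazinone ring, between C2 and C4, with C6 outside that ring. Compound Q, `C[C@@H:9]1c2onc(-c3ccc4ccccc4n3)c2C[CH2:7][N:12]1[C:8](=[O:10])[c:11]1ccc(F)cc1`, holds N12 in a ring fused to an isoxazole, between C7 and C9, with C8 outside that ring. The origin of both geometries and energies is OrbMol v2 (a neural network potential). Each drawing presents a ring nitrogen carrying an acyl group, with the carbonyl oxygen facing a ring neighbour of that nitrogen. The step, each time, is a turn about the carbon-nitrogen bond of a tertiary amide. The acyl groups part ways at the carbonyl carbon: C6 bears C5, a saturated carbon of a piperidine ring, whereas C8 bears C11, an aromatic carbon of a fluorophenyl ring. The ring neighbours also differ: C2 and C4 are both methylene carbons, with C2 attached to the ring carbonyl and C4 attached to the carbon bearing a phenylethyl chain, whereas C7 is a methylene carbon and C9 bears a methyl group and meets the isoxazole. The molecules differ in more than the groups next to the axis. Farther out, compound P has a benzyl group with a trifluoromethyl substituent on its lactam nitrogen, and compound Q has a quinoline on its isoxazole. The side of O1 of compound P is held by C4 at the outset and by C2 at the finish. A turn about C6-C5 of compound P comes with the motion. C6-N3 of compound P is 1.38 Å at the outset, 1.44 Å at the top and 1.38 Å at the finish. OrbMol v2 imitates ωB97M-V in def2-TZVPD. The side of O10 of compound Q is held by C9 at the outset and by C7 at the finish. A turn about C8-C11 of compound Q comes with the motion. C8-N12 of compound Q goes from 1.38 Å at the outset to 1.44 Å at the top and to 1.39 Å at the finish. Barriers count from the starting minimum, in gas-phase electronic energy. The energy profile opens with a climb of 16.0 kcal/mol to the saddle point for compound P. A single starting conformer stands behind each barrier. The step of compound P ends 2.9 kcal/mol above its start. Each molecule has one computed transition state here, and others may exist. The companion profile presents an 8.2 kcal/mol barrier for compound Q, and counted from the start, the final form of compound Q is 5.3 kcal/mol higher. Compound P has the higher barrier, 7.8 kcal/mol above that of compound Q.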